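A swap comes to mind at once on seeing `N=[CH2:6].[H]/N=[CH:1]\[NH:3]C>>[H]/N=[CH:6]/[NH:3]C.N=[CH2:1]`: H6 passes from C6 to C1 while N3 passes from C1 to C6. Partner A is `C=N`, which bears C6 and H6, and partner B is `[H]/N=[CH:1]\[NH:3]C`, which bears C1 and N3. C1-H6 forms and N3-C6 forms, while C6-H6 breaks and N3-C1 breaks. The reacting atoms make up a ring of four atoms at the transition state. The methyl group stays on N3, and each carbon keeps its doubly bonded nitrogen, so neither of these links appears among the bonds that change.

The forecaster reasoned that the exchange would leave the same two molecules with C1 and C6 in swapped roles, which is not quite right, since the starting amidine is drawn as the Z isomer and the product amidine as the E isomer. On the forecaster's premise, the transition state should sit centrally, with the forming and breaking bonds of each type equal in length. The forecaster pictured the hydrogen shared between two carbons, with each contact stretched. The nitrogen should bridge its two carbons at a partial-bond distance much longer than those contacts. The forecaster judged the orbital setup of such a four-centre exchange to be poor. The hydrogen would have to bridge two carbons at once, and the nitrogen lone pair would have to attack C6 during the stretching of its bond to C1. No conjugating or strongly polarising group should lower the cost. The forecaster concluded that the barrier would stand above those of simple hydride transfers between carbons.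

The optimised structure is a saddle point with a single imaginary frequency of 865i cm-1. C1-H6 makes up 49% of the stretching of the four forming and breaking bonds in the imaginary mode, and C6-H6 makes up 49% of the stretching of the four forming and breaking bonds in the imaginary mode. For the two bonds at nitrogen, N3-C6 makes up 0% of the stretching of the four forming and breaking bonds in the imaginary mode, and N3-C1 makes up 1% of the stretching of the four forming and breaking bonds in the imaginary mode.

What do the distances in the ring look like? For the new carbon-nitrogen link the reference is N3-C6 at 1.36 Å at the product end of the path, and the saddle point has N3-C6 at 1.53 Å at the transition state. The forecast of 1.95 Å for N3-C6 was 0.42 Å too long. The departing hydrogen starts from C6-H6 at 1.10 Å at the reactant end of the path and reaches C6-H6 at 1.53 Å at the transition state. The forecast of 1.35 Å for C6-H6 was 0.18 Å too short. The other two bonds of the ring come in with C1-H6 at 1.53 Å and N3-C1 at 1.56 Å.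

How far has each bond travelled at that point? Here charges are IAO charges and bond orders are Wiberg bond orders in the IAO basis, at B3LYP-D3(BJ)/def2-SVP. The bond order of N3-C6 at the transition state, 0.84, is larger than that of C1-H6, 0.38, and the bond order of N3-C1 at the transition state, 0.79, is larger than that of C6-H6, 0.39. N3-C6 has covered 68% of the way to its product bond order at the transition state, and C1-H6 has covered 40% of the way to its product bond order. C6-H6 has covered 58% of the way to its product bond order, and N3-C1 has covered 35% of the way to its product bond order. On average the four forming and breaking bonds stand at 50% of their change in bond order. The blind forecast that the transition state would be central holds: this is a central transition state. The path runs in two stages through a single transition state, with no minimum between them. Along the path C6-H6 lags behind N3-C6, and along the path C6-H6 and C1-H6 change together.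

Which way does charge move between the partners? The hydrogen passes from 0.15 e on H6 at the reactant end of the path to -0.06 e on H6 at the transition state. The nitrogen passes from -0.32 e on N3 at the reactant end of the path to -0.12 e on N3 at the transition state. Over the whole of each molecule, partner A has taken up 0.21 e of charge at the transition state, and partner B has given up 0.21 e of charge at the transition state. The frontier orbitals to compare are the HOMO of partner B at -6.2 eV at B3LYP-D3(BJ)/def2-SVP and the LUMO of partner A at -0.4 eV at B3LYP-D3(BJ)/def2-SVP. Between the separated partners, the gap from the HOMO of partner B to the LUMO of partner A at B3LYP-D3(BJ)/def2-SVP, 5.8 eV, is smaller than the gap from the HOMO of partner A to the LUMO of partner B at B3LYP-D3(BJ)/def2-SVP, 8.4 eV.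

The energies come next, and what follows is electronic energy at M06-2X/def2-TZVP on geometries from B3LYP-D3(BJ)/def2-SVP in the gas phase wherever nothing else is named, with each barrier counted from the separated molecules. The step as a whole has a reaction energy in electronic energy between the separate, relaxed molecules of the two sides at M06-2X/def2-TZVP//B3LYP-D3(BJ)/def2-SVP in the gas phase that comes to -2.0 kcal/mol. What does it cost to bring the partners to this geometry? The calculation assigns 76.8 kcal/mol of electronic energy to distort partner A into its transition-state shape at B3LYP-D3(BJ)/def2-SVP in the gas phase. Partner B needs 27.5 kcal/mol of electronic energy to distort partner B into its transition-state shape at B3LYP-D3(BJ)/def2-SVP in the gas phase. Against these stands an electronic interaction energy of -37.0 kcal/mol between the two distorted partners at the transition state at B3LYP-D3(BJ)/def2-SVP in the gas phase. The 76.8 kcal/mol of electronic energy to distort partner A, the 27.5 kcal/mol of electronic energy to distort partner B and the electronic interaction energy of -37.0 kcal/mol between them add up to the barrier of 67.3 kcal/mol in electronic energy above the separated molecules at B3LYP-D3(BJ)/def2-SVP in the gas phase. How high is the saddle point, then? The final figure for the climb is a 72.0 kcal/mol barrier in electronic energy above the separated molecules at M06-2X/def2-TZVP//B3LYP-D3(BJ)/def2-SVP in the gas phase. The blind forecast of 40.0 kcal/mol for the barrier in electronic energy above the separated molecules at M06-2X/def2-TZVP//B3LYP-D3(BJ)/def2-SVP in the gas phase was 32.0 kcal/mol too low.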